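`[H]/[O+]=[C:2](\C)[N:3]([C:8](N)=O)[CH2-:9]`

Let us put the bonds on the whiteboard, colleagues. C9-C8 forms, C8-N3 breaks, and C2-N3 rises to a double bond. Here is the reactant with its labels, `[H]/[O+]=[C:2](\C)[N:3]([C:8](N)=O)[CH2-:9]`, and beside it the product, `C/[C:2](O)=[N:3]/[CH2:9][C:8](N)=O`.

We read the reactant as drawn. N3 carries three carbon neighbours: C2, which bears a methyl group and the protonated oxygen with its formal positive charge; C8, the carbonyl carbon of the primary amide group; and C9, a methylene carbon with a formal negative charge. In the product C8 has left N3 and sits on C9, while C9 is still bonded to N3. The amide group has moved from nitrogen to the neighbouring carbon, and both formal charges are gone from the drawing. The oxygen on C2 is now a plain hydroxyl group.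

The atoms that take part are N3, C8 and C9, and at the saddle point these reacting atoms form a ring of three atoms.

Now we need energies, and a convention for them: energies are given in electronic energy at B3LYP-D3(BJ)/def2-SVP in the gas phase, unless something else is named, and a barrier is counted from the minimum at the reactant end of the path. The saddle point and the minima on both sides of it are optimised at that level, and every other level is a single point on those geometries.

How high is the climb from the reactant minimum? For the shift of the amide group the calculation gives a barrier of 20.4 kcal/mol in electronic energy above the minimum at the reactant end of the path at B3LYP-D3(BJ)/def2-SVP in the gas phase. What does the step give back? The calculation gives a -47.7 kcal/mol reaction energy in electronic energy between the minima at the two ends of the path at B3LYP-D3(BJ)/def2-SVP in the gas phase.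

How much do these values move when the level changes? We take the level with the same basis set next. There the calculation gives a barrier of 19.8 kcal/mol in electronic energy above the minimum at the reactant end of the path at B3LYP/def2-SVP//B3LYP-D3(BJ)/def2-SVP in the gas phase. Against the geometry's own level, in electronic energy in the gas phase, the change from B3LYP-D3(BJ)/def2-SVP to B3LYP/def2-SVP//B3LYP-D3(BJ)/def2-SVP moves the barrier, counted from the minimum at the reactant end of the path, by 0.6 kcal/mol, which counts as about the same. For the two ends of the path the calculation gives a -49.2 kcal/mol reaction energy in electronic energy between the minima at the two ends of the path at B3LYP/def2-SVP//B3LYP-D3(BJ)/def2-SVP in the gas phase.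

Then we turn to the remaining level on our board. Here the calculation gives a barrier of 18.0 kcal/mol in electronic energy above the minimum at the reactant end of the path at ωB97M-V/def2-TZVP//B3LYP-D3(BJ)/def2-SVP in the gas phase. For the two ends of the path the calculation gives a -55.0 kcal/mol reaction energy in electronic energy between the minima at the two ends of the path at ωB97M-V/def2-TZVP//B3LYP-D3(BJ)/def2-SVP in the gas phase. As for the barrier, in electronic energy in the gas phase, the change from B3LYP-D3(BJ)/def2-SVP to ωB97M-V/def2-TZVP//B3LYP-D3(BJ)/def2-SVP lowers the barrier, counted from the minimum at the reactant end of the path, by 2.4 kcal/mol.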